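Let us begin at the board with the two reacting partners and what hangs on each of their atoms: `COC(=O)[C:8](S(C)(=O)=O)=[N+:9]=[N-:7].FC(F)(F)C[C:4]#[CH:2]>>COC(=O)[C@:8]1(S(C)(=O)=O)[N:9]=[N:7][CH:2]=[C:4]1CC(F)(F)F`. On the left we have C8, and C8 carries two groups besides its link to nitrogen: a methyl ester group and a methylsulfonyl group. C8 holds no hydrogen. C8 is double-bonded to N9, N9 is double-bonded to N7, and the drawing puts a formal plus charge on N9 and a formal minus charge on N7. N7 is the terminal atom of that chain and has nothing else attached. On the right we have the triple bond C4-C2. C2 is the terminal carbon and carries one hydrogen. C4 carries a methylene group, and that methylene group carries the trifluoromethyl group.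

As drawn, from left to right, this step is a 1,3-dipolar cycloaddition of a diazo compound to an alkyne.

Reading across the arrow, two bonds form, C8-C4 and N7-C2. C8-N9 drops to a single bond, and C4-C2 is drawn as a double bond on the right. The product is drawn with a five-membered ring holding two nitrogens and three carbons, and the ester and methylsulfonyl groups both stay on one ring carbon. C4 keeps its methylene group, and C2 keeps its hydrogen.

Some conventions go on the board now. Barriers are counted from the complex of the two partners; unless something else is named they are given in electronic energy, in the gas phase, at B3LYP-D3(BJ)/def2-SVP. Also, by bond order is meant the Wiberg bond order in the IAO basis.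

Now we follow the path. Our eyes go to the pair C8 and C4 and the pair N7 and C2: at 25% of the stretch of the path in which the bonds change the electronic energy at B3LYP-D3(BJ)/def2-SVP in the gas phase is 23.1 kcal/mol above the complex of the two partners, with C8-C4 at 2.37 Å (bond order 0.20), N7-C2 at 2.23 Å (0.23).

Where does the transition state lie? The transition state lies at 34% of the stretch of the path in which the bonds change. The climb to this saddle point comes out as a barrier of 23.9 kcal/mol in electronic energy above the complex of the two partners at B3LYP-D3(BJ)/def2-SVP in the gas phase. Beside it stands a barrier of 27.0 kcal/mol in electronic energy above the complex of the two partners at ωB97M-V/def2-TZVP//B3LYP-D3(BJ)/def2-SVP in the gas phase. And how does that saddle point stand between the two ends? Judged by how far the bond changes have come, the transition state is early.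

Do C8-C4 and N7-C2 change together, or one after the other? Along the path N7-C2 and C8-C4 change together.

We return to C8-C4 and N7-C2 on the other side of the saddle point: at 77% of the stretch of the path in which the bonds change the electronic energy at B3LYP-D3(BJ)/def2-SVP in the gas phase is 6.9 kcal/mol below the complex of the two partners, with C8-C4 at 1.79 Å (bond order 0.83), N7-C2 at 1.71 Å (0.88). At 77% of that stretch the path is not yet at its end: the energy there lies 33.5 kcal/mol above the minimum at the product end of the path. The step has a reaction energy in electronic energy between the minima at the two ends of the path at B3LYP-D3(BJ)/def2-SVP in the gas phase that comes to -40.4 kcal/mol.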